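What has to be made and broken in `N#CC[N:5]=[N+:2]=[N-:9].Br[C:4]#[CH:3]>>N#CC[n:5]1[n:2][n:9][cH:3][c:4]1Br`, and how far does the barrier of this step depend on the kind of calculation?

The step drawn here, read from left to right, is a 1,3-dipolar cycloaddition of an azide to an alkyne.

Two new bonds have to be made, N5-C4 and N9-C3. Three bonds that are already there go down in bond order: N5-N2, N2-N9 and C4-C3. Every atom of the two molecules stays in the one product, and none of their bonds breaks outright.

Now the molecules themselves. `N#CC[N:5]=[N+:2]=[N-:9]` is an organic azide, and its chain of three nitrogen atoms runs N5, N2, N9. N5 is drawn with a double bond to N2 and carries a methylene group, which in turn carries a cyano group. N2, the middle atom, has the formal positive charge and is joined by another double bond to N9. N9 is the bare end of the chain, with the formal negative charge and no substituent. `[CH:3]#[C:4]Br` is bromoacetylene, with C4-C3 drawn as a triple bond. C4 bears the bromine atom and C3 bears the hydrogen atom, so the two ends of the alkyne differ.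

The labels pair the ends: N5, the substituted end of the azide, meets C4, the carbon with the bromine atom, and N9 meets C3, the carbon with the hydrogen atom. At the saddle point the reacting atoms form a ring of five atoms. The methylene group, the cyano group and the carbon-bromine bond stand outside the list of changing bonds.

New in the product `N#CC[n:5]1[n:2][n:9][cH:3][c:4]1Br` is a five-membered triazole ring of three nitrogen atoms and two carbon atoms, drawn with no formal charges, in which N5 bears the methylene group, C4 the bromine atom and C3 the hydrogen atom.

Counted from the separated molecules: electronic energies, gas phase, geometries from B3LYP-D3(BJ)/def2-SVP throughout.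

This step's barrier is 19.0 kcal/mol at B3LYP/def2-SVP and 13.1 kcal/mol at B3LYP-D3(BJ)/def2-SVP: it moves by -5.9 kcal/mol.

Over 125 steps of the class, computed alike, that change has a median of -6.6 kcal/mol; its middle eight tenths run from -8.0 kcal/mol to -5.2 kcal/mol: this step lies inside that span.

Add the class's median to a barrier at B3LYP/def2-SVP: in eight of ten or more of these steps the sum lay within 1.4 kcal/mol of the barrier at B3LYP-D3(BJ)/def2-SVP; on a next step of the class allow for as much.

For this step the sum is 12.4 kcal/mol and the barrier at B3LYP-D3(BJ)/def2-SVP 13.1 kcal/mol: 0.7 kcal/mol apart, within the allowance.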